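Which bonds have to be made and broken in `C[N+:1](C)([O-:4])[CH2:6][CH2:5]C(F)(F)F>>C[N:1](C)[OH:4].FC(F)(F)[CH:5]=[CH2:6]`? As drawn, from left to right, this step is a Cope elimination. You can read the list off the labels: H5-O4 forms, H5-C5 breaks and C6-N1 breaks. Now look at the reactant, `C[N+:1](C)([O-:4])[CH2:6][CH2:5]C(F)(F)F`, an amine oxide. What sits on N1? Two methyl groups, O4 and C6, and the drawing gives N1 a formal positive charge and O4 a formal negative one. C6 is a methylene carbon joined to N1 and C5. And C5? It is a methylene carbon as well: it carries the trifluoromethyl group, and one of its two hydrogens is H5, the atom that O4 takes up. Notice that O4 and H5 belong to the same molecule: one reactant gives two products. What do you get? In `C[N:1](C)[OH:4]`, O4 now bears the former H5, and N1 is a neutral nitrogen joined to O4. In `[CH2:6]=[CH:5]C(F)(F)F`, C5-C6 rises to a double bond, with C6 as a methylene end and the trifluoromethyl group on C5.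

Geometries from B3LYP-D3(BJ)/def2-SVP; on them electronic energies in the gas phase, barriers from the reactant at its lowest located minimum. Between M06-2X/def2-TZVP and ωB97M-V/def2-TZVP this step's barrier moves by -0.6 kcal/mol: from 21.7 kcal/mol to 21.1 kcal/mol. Of its class 58 steps are computed alike: for them that move has a median of -0.7 kcal/mol, and eight of ten lie between -1.0 kcal/mol and 0.0 kcal/mol: this step lies inside that span. What carries over to a next step computed alike is the barrier at M06-2X/def2-TZVP plus the class's median, with an allowance of 0.7 kcal/mol, as an estimate of the barrier at ωB97M-V/def2-TZVP: in the class itself that held for eight of ten or more of the steps. Left as it stands, this step's 21.7 kcal/mol at M06-2X/def2-TZVP lies 0.6 kcal/mol from its barrier at ωB97M-V/def2-TZVP; with the median added the sum reads 21.0 kcal/mol and misses by 0.1 kcal/mol: within the allowance. The 58 steps counted include this step.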